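On the reacting atoms of this pair sit a methyl group, a para-nitrophenyl ring, a bromine and a hydrogen: `C[N-:2][N+:4]#[C:8]c1ccc([N+](=O)[O-])cc1.Br[C:1]#[CH:7]>>C[n:2]1[n:4][c:8](-c2ccc([N+](=O)[O-])cc2)[cH:7][c:1]1Br`. As drawn, from left to right, this step is a 1,3-dipolar cycloaddition of a nitrile imine to an alkyne.

The nitrile imine `C[N-:2][N+:4]#[C:8]c1ccc([N+](=O)[O-])cc1` holds a chain of three reacting atoms: N2, N4 and C8. N2 carries the methyl group and the formal negative charge. N4, in the middle, carries the formal positive charge and has no substituent of its own. C8 is joined to N4 by a triple bond and carries the aryl ring, whose nitro group stands para to the point where C8 is attached. The partner `[CH:7]#[C:1]Br` is a terminal alkyne with two carbons joined by a triple bond: C1 bears the bromine and C7 bears the hydrogen.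

Two new bonds join the molecules. C8-C7 forms between the carbon with the aryl ring and the carbon with the hydrogen. N2-C1 forms between the nitrogen with the methyl group and the carbon with the bromine. C8-N4 and C7-C1 are drawn as triple bonds on the left of the arrow and as ring bonds on the right, and the two nitrogens are bonded to each other on both sides. The product `C[n:2]1[n:4][c:8](-c2ccc([N+](=O)[O-])cc2)[cH:7][c:1]1Br` is a pyrazole, with a new ring of five atoms and neutral N2 and N4. Its methyl group and bromine stand on the neighbouring ring atoms N2 and C1, while C7 keeps its hydrogen and C8 its aryl ring.

The geometries come from B3LYP-D3(BJ)/def2-SVP; the barriers, electronic energies in the gas phase, count from the separated molecules. 3.9 kcal/mol at B3LYP-D3(BJ)/def2-SVP, 6.1 kcal/mol at ωB97M-V/def2-TZVP: this step's barrier moves by +2.2 kcal/mol between the two. Eight of ten of the 108 steps of its class computed alike show a move between +2.6 kcal/mol and +4.8 kcal/mol, with a median of +3.5 kcal/mol: this step lies under the lower end of that span. What to allow for on a next step of this class computed alike: 1.3 kcal/mol around the barrier at B3LYP-D3(BJ)/def2-SVP with the class's median added, as in eight of ten or more of these steps. This step's own sum, 7.4 kcal/mol, misses its barrier at ωB97M-V/def2-TZVP by 1.3 kcal/mol: within the allowance; that allowance is the span's longer side: a step can lie beyond the nearer end of the span and within the allowance; without the median added the miss is 2.2 kcal/mol; this step is one of the 108 steps counted.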